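In `COC(=O)[C:5]#[N+:2][S-:8].CCC[C:9]#[N:4]>>CCC[c:9]1[s:8][n:2][c:5](C(=O)OC)[n:4]1`, a methyl ester group sits on C5 of the nitrile sulfide, and a propyl chain sits on C9 of the partner, butanenitrile. As drawn, from left to right, this step is a 1,3-dipolar cycloaddition of a nitrile sulfide to a cyano group. The nitrile sulfide is an open chain of three heavy atoms, C5, N2 and S8, with a triple bond drawn between C5 and N2, a formal positive charge on N2 and a formal negative charge on S8. The carbonyl carbon of the ester is bonded directly to C5, and S8 carries no substituent. In butanenitrile, a triple bond joins C9 to the terminal N4. C5-N4 forms between the carbon end of the nitrile sulfide and the cyano nitrogen, and S8-C9 forms between the sulfur end and the cyano carbon. The product has a new five-membered ring of two carbons, two nitrogens and one sulfur, and it carries no formal charges. C5 now bears N2, N4 and the ester group; C9 bears S8, N4 and the propyl chain. The two barriers are taken from the separated molecules; one level serves throughout, B3LYP-D3(BJ)/def2-SVP in the gas phase, for geometries and harmonic frequencies too; in this class two molecules meet at the saddle point. No vibration is ever at rest; what all of them keep at absolute zero is the zero-point energy, and its change enters the barrier. With zero-point energy the barrier of this step reads 5.3 kcal/mol, in electronic energy 4.6 kcal/mol: they differ by the correction, +0.7 kcal/mol. 38 steps counted for the class: a median correction of +0.9 kcal/mol, four in five between +0.6 kcal/mol and +1.3 kcal/mol; this step's correction lies inside that range. Adding 0.9 kcal/mol to the electronic barrier of each of these steps gave the one with zero-point energy to within 0.4 kcal/mol in at least four cases in five: the margin to keep. Applied here the rule yields 5.5 kcal/mol, the calculation 5.3 kcal/mol; that leaves 0.2 kcal/mol, which is inside the margin.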